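`CC(C)(C)[S@:6](=O)[O:9][CH2:1][CH:2]=[C:3](C)C>>CC(C)(C)[S:6](=O)([C:3](C)(C)[CH:2]=[CH2:1])=[O:9]`

`C[C:3](C)=[CH:2][CH2:1][O:9][S@:6](=O)C1CC1>>C[C:3](C)([CH:2]=[CH2:1])[S:6](=O)(C1CC1)=[O:9]`

Taken from left to right as drawn, the one reaction is a [2,3] rearrangement of an allyl sulfinate to an allyl sulfone and so is the other.

The single change between the two structures is the group on S6: a tert-butyl group in the tert-butyl member, and a cyclopropyl group, joined through one ring carbon, in the cyclopropyl member. On the left-hand side of each reaction stands the sulfinate. There S6 carries the changed group, a doubly bonded oxygen and O9, and O9 is bonded to the methylene carbon C1. C1 is joined to C2, and C2 shares a double bond with C3, which bears two methyl groups. On the right-hand side stands the sulfone. There S6 carries the changed group, two doubly bonded oxygens, one of them O9, and C3. C3 is joined to C2, and C2 to the terminal carbon C1. The right-hand side has a new bond, C3-S6, and C1-O9 is gone. C3-C2 drops to a single bond, C2-C1 rises to a double bond, and O9-S6 rises to a double bond. The changed group stands directly on S6, an atom whose bonds change: next to O9 on the left-hand side, next to O9 and C3 on the right-hand side.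

One definition serves both members: right-hand side less left-hand side, taken between the reactant and the product, each at its lowest located minimum; a difference of 1.0 kcal/mol or less is too close to call; above that, the lower reaction energy is the more negative or less positive one; the same structures, those optimised at B3LYP-D3(BJ)/def2-SVP, are used at both levels; neither the kind of energy nor the medium changes: each number is an electronic reaction energy in the gas phase. At M06-2X/def2-TZVP, -4.1 kcal/mol is computed as the reaction energy of the tert-butyl member, -10.4 kcal/mol as that of the cyclopropyl member: a difference of 6.3 kcal/mol, and the cyclopropyl member lies lower. The tert-butyl member has a reaction energy of -5.8 kcal/mol at ωB97M-V/def2-TZVP, the cyclopropyl member one of -12.0 kcal/mol; the cyclopropyl member's reaction energy is the lower of the two, by 6.2 kcal/mol. The difference, the cyclopropyl member's reaction energy less the tert-butyl member's, is itself a reaction energy: that of a formal exchange, the cyclopropyl member's reaction run forwards and the tert-butyl member's run backwards. Between M06-2X/def2-TZVP and ωB97M-V/def2-TZVP the shifts in reaction energy are -1.7 kcal/mol for the tert-butyl member, -1.6 kcal/mol for the cyclopropyl member; that takes the difference from -6.3 kcal/mol to -6.2 kcal/mol: a change of 0.1 kcal/mol. In this class, where 97 pairs of 65 reactions are counted, signs aside, the median is 2.0 kcal/mol for a reaction energy's shift and 0.2 kcal/mol for a difference's change, and 0.5 kcal/mol bounds the change in eight pairs out of ten; a lower member can be named at M06-2X/def2-TZVP in 62 pairs: at ωB97M-V/def2-TZVP the same member is lower in 57, the other in none, and the call is too close in 5; this pair is part of that count. In the case of one more pair from this class, the difference at ωB97M-V/def2-TZVP can be put equal to the one at M06-2X/def2-TZVP, a rule that is off by 0.5 kcal/mol or less eight times out of ten; the ranking is kept in 57 of 62 ranked pairs; single reaction energies are shifted at least twice as much, 2.0 kcal/mol against 0.2 kcal/mol in the median; the counts compare one setting with the other and give no verdict on either level. In this pair the difference changes by 0.1 kcal/mol, within the rule's 0.5 kcal/mol; the ranking is the same both times: the cyclopropyl member lies lower at M06-2X/def2-TZVP and at ωB97M-V/def2-TZVP.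

How often such an estimate holds was counted on some computed cases of the class; for further cases it may hold less often.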